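The bonds that have to be made and broken stand labelled in the reaction `COC(=O)[C@]1(OC(C)=O)C[C@@H:1]2[CH:7]=[CH:3][C@H:6]1[C:4](=O)[O:5]2>>O=[C:4]=[O:5].COC(=O)[C@]1(OC(C)=O)C[CH:1]=[CH:7][CH:3]=[CH:6]1`. The step drawn here, read from left to right, is a retro-Diels-Alder loss of carbon dioxide from the bicyclic adduct of a 2-pyrone and an alkene. Two bonds break, C6-C4 and C1-O5, and every other change lies in the order of a bond between atoms already joined.

The reactant is a bridged bicyclic lactone. Its two bridgehead carbons, C1 and C6, are linked by three bridges of two atoms each. One bridge is the alkene unit of C7 and C3, with C7 on C1 and C3 on C6. The second is the lactone unit, with the carbonyl carbon C4 on C6 and the ring oxygen O5 on C1. The third is a saturated unit of a methylene group on C1 and an unlabelled quaternary carbon on C6. Any two of these bridges close a six-membered ring. C1 bears one hydrogen besides O5, C7 and the methylene group; C6 bears one hydrogen besides C3, C4 and the quaternary carbon. The quaternary carbon carries a methyl ester group and an acetoxy group. Neither group stands on a labelled atom, and none of the bonds of the quaternary carbon is among those that change.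

With C6-C4 and C1-O5 broken, the lactone bridge is lost from the skeleton. O5-C4 rises to a double bond, and C4, with O5 and its carbonyl oxygen, is carbon dioxide. In the remaining ring, C6-C3 and C7-C1 each rise to a double bond, and C3-C7 drops to a single bond. This second product is a cyclohexadiene in which C1, C7, C3 and C6 each bear one hydrogen and form a run of four doubly bonded ring carbons.

Both barriers count from the reactant at its lowest located minimum, at B3LYP-D3(BJ)/def2-SVP, with geometries and harmonic frequencies of that level, as an ideal gas at 298.15 K and 1 atm; in this class one molecule passes through the saddle point. From electronic to Gibbs free energy a barrier adds three changes: zero-point energy, thermal enthalpy, and entropy times minus the temperature. In electronic energy 30.9 kcal/mol, in free energy 27.5 kcal/mol: this reaction's correction comes to -3.4 kcal/mol. One molecule keeps its translation and nearly all its rotation: the entropy term alone comes to -1.1 kcal/mol. 59 reactions counted for the class: a median correction of -3.1 kcal/mol, four in five between -3.6 kcal/mol and -2.7 kcal/mol; here it lies inside that range. Taking 3.1 kcal/mol off the electronic barrier of each of these reactions gave the one in free energy to within 0.5 kcal/mol in at least four cases in five: the margin to keep. What the median correction gives here, 27.8 kcal/mol, misses the computed 27.5 kcal/mol by 0.3 kcal/mol: inside the margin.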